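On seeing `[H]/N=C(/C=O)OC=O`, the forecaster thought of a formyl group passing from one oxygen to another while the middle of the chain is expelled. The labelled reaction is `[H]/N=[C:4](\[O:6][CH:1]=O)[CH:8]=[O:7]>>O=[CH:1][O+:7]=[CH-:8].N=[C:4]=[O:6]`. In the drawn structures the formyl carbon C1 hangs on O6, and O6 sits on the imine carbon C4. C4 also carries the aldehyde carbon C8 with its oxygen O7. Three bonds must change as drawn: C1-O7 forms, C4-C8 breaks and O6-C1 breaks. The atoms C1, O6, C4, C8 and O7 make up a ring of five at the transition state. The products are `N=C=O` and `[CH-]=[O+]C=O`.

The forecaster reasoned that the second fragment, a carbene-like species, would be very unstable. It reasoned that two bonds would be given up for one weak new bond and a carbene centre. The transition state should therefore look like the products, with both breaking bonds long. The forecaster argued that the imine nitrogen would help C4 by pushing electron density toward O6, and that O7 would be a reasonable acceptor for the formyl group. The barrier was expected to stay below that of a plain homolysis, yet the forecaster judged that it would remain high because a carbene must be created. Of the two breaking bonds, the forecaster judged that O6-C1 would be the weaker and the more polar. It expected that bond to be somewhat less stretched than C4-C8 at the transition state.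

Geometry comes before energy. The calculation starts from C4-C8 at 1.51 Å at the reactant end of the path and O6-C1 at 1.37 Å. At the saddle point it gives C1-O7 at 1.45 Å and C4-C8 at 2.30 Å and O6-C1 at 2.53 Å at the transition state. The forecaster's guess that O6-C1 would be less stretched than C4-C8 does not hold. To judge how far each bond has gone, a convention is needed: charges are IAO charges and bond orders are Wiberg bond orders in the IAO basis, at B3LYP-D3(BJ)/def2-SVP. By that count, O6-C1 has made 97% of its change in bond order at the transition state, and C1-O7 has made 94% of its change in bond order. For the carbon-carbon bond, C4-C8 has made 77% of its change in bond order. The calculation finds that the bond order of C4-C8 at the transition state, 0.23, is larger than that of O6-C1, 0.04. As for the sequence, along the path O6-C1 changes before C4-C8, and the path runs in two stages through a single transition state, with no minimum between them. The saddle point carries a single imaginary frequency of 297i cm-1, and in that motion C4-C8 makes up 97% of the stretching of the three forming and breaking bonds in the imaginary mode. The carbon that becomes the carbene centre goes from 0.24 e on C8 at the reactant end of the path to -0.03 e on C8 at the transition state.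

For the energies, barriers are counted from the minimum at the reactant end of the path; unless something else is named they are given in electronic energy, in the gas phase, at M06-2X/def2-TZVP//B3LYP-D3(BJ)/def2-SVP. The calculation gives a barrier of 67.2 kcal/mol in electronic energy above the minimum at the reactant end of the path at M06-2X/def2-TZVP//B3LYP-D3(BJ)/def2-SVP in the gas phase. Beside it stands a reaction energy of 56.1 kcal/mol in electronic energy between the minima at the two ends of the path at M06-2X/def2-TZVP//B3LYP-D3(BJ)/def2-SVP in the gas phase.

Now the verdicts, item by item. On the height of the climb, the blind forecast of 52.0 kcal/mol for the barrier in electronic energy above the minimum at the reactant end of the path at M06-2X/def2-TZVP//B3LYP-D3(BJ)/def2-SVP in the gas phase came out 15.2 kcal/mol too low. On the position of the saddle point, the blind forecast that the transition state would be late holds: this is a late transition state. On the carbon-carbon distance, the blind forecast of 2.05 Å for C4-C8 at the transition state came out 0.25 Å too short. On the carbon-oxygen distance, the forecast of 1.95 Å for O6-C1 came out 0.58 Å too short.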